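`C[N-:1][N+:4]#[C:3]c1ccc(Cl)cc1.c1csc([CH:2]=[O:8])c1`

C3-O8 and N1-C2 are the two bonds I have to make in `C[N-:1][N+:4]#[C:3]c1ccc(Cl)cc1.c1csc([CH:2]=[O:8])c1>>C[N:1]1[N:4]=[C:3](c2ccc(Cl)cc2)[O:8][C@@H:2]1c1cccs1`. As drawn, from left to right, this step is a 1,3-dipolar cycloaddition of a nitrile imine to a carbonyl group. On the breaking side, no bond is lost outright: O8-C2, the double bond of the aldehyde, drops to a single bond, and C3-N4, a triple bond in the nitrile imine, is a double bond in the product. The nitrile imine is a short chain with a methyl group on N1, then N4, then C3, and C3 carries a phenyl ring with a chlorine para to it. As drawn, N1 bears a formal negative charge and N4 a formal positive charge. The partner is a small aldehyde: C2 carries one hydrogen and a thiophene ring, joined through the ring carbon next to sulfur, and O8 is the carbonyl oxygen. The product is a neutral molecule with no formal charges. Its new ring has five atoms, O8, C3, N4, N1 and C2: one oxygen, two nitrogens and two carbons. On the product side, C3 has three partners, namely O8, N4 and the chlorophenyl ring, and N1 has three as well, namely N4, C2 and the methyl group. C2 is a stereocentre: its four partners are O8, N1, hydrogen and the thiophene ring, and the product is drawn with one defined configuration at that atom. The comparison is of electronic energies in the gas phase; one set of geometries, optimised at B3LYP-D3(BJ)/def2-SVP, serves both levels; reaction energies are differences between the separate, relaxed molecules of the two sides. This step's reaction energy is -43.9 kcal/mol at B3LYP/def2-SVP and -50.7 kcal/mol at B3LYP-D3(BJ)/def2-SVP, a shift of -6.8 kcal/mol. Among the 80 steps counted for this class, the median shift is -6.5 kcal/mol, with eight of ten between -8.6 kcal/mol and -4.4 kcal/mol; this step, not one of those counted, lies inside that span. For a further step in this class, the estimate of the reaction energy at B3LYP-D3(BJ)/def2-SVP is the value at B3LYP/def2-SVP less 6.5 kcal/mol, with a margin of 2.1 kcal/mol, as far as that span reaches from the median; that margin is on the change of level alone. On this step: -43.9 kcal/mol less 6.5 kcal/mol gives -50.4 kcal/mol; at B3LYP-D3(BJ)/def2-SVP the calculation gives -50.7 kcal/mol, a gap of 0.3 kcal/mol, inside the margin; without the median shift the two values lie 6.8 kcal/mol apart.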